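Which bonds change in the step `C1(=O)N([CH:2]C)CCN1c1ccc(OCc2ncccc2)cc1.O(C)C(=O)[CH:5]=[CH2:7]>>c1c(ccc(OCc2ccccn2)c1)N1CCN([C@@H:2]([CH2:7][CH:5]C(OC)=O)C)C1=O`, and how high is its barrier?

C2, the radical carbon of the substrate, carries one hydrogen, a methyl group and a nitrogen of a five-membered ring. That nitrogen is bonded to the ring carbonyl carbon, and the second ring nitrogen carries a benzene ring with a pyridylmethoxy group at its para position. In the methyl acrylate, C5 carries the ester group, and C7 is the methylene end of the alkene. C2-C7 forms, and C7-C5 becomes single. No bond is drawn as breaking. In the product, C5 is the radical carbon, with the ester group on it. As drawn, the step is an attack of a carbon radical on an alkene that bears an acceptor group.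

Two kinds of question remain open, one on geometry and one on energy. How long is the new bond at the transition state? How does the alkene bond there compare with the same bond on either side? How high is the barrier, and where does the step finish?

The optimised transition state has C2-C7 measuring 2.29 Å at the saddle point, against C2-C7 measuring 1.56 Å at the path's end. For the alkene bond, the calculation yields a C7-C5 distance of 1.32 Å at the start of the path, C7-C5 measuring 1.36 Å at the saddle and C7-C5 measuring 1.48 Å in the path's last minimum.

On the energy side, the measure is gas-phase free energy (low modes treated after Grimme, 1 atm and 298 K), from the two partners' complex. A neural network potential named OrbMol v2 yielded both energies and geometries. In the forward direction, the step has a 5.3 kcal/mol barrier. It comes with a reaction energy of -14.9 kcal/mol between the two end minima. A single arrangement and conformer of the partners was followed, and a lower one is not ruled out. The potential stands in for ωB97M-V in def2-TZVPD.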